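`C[N:1]([SiH3:6])[C:9](c1cccc(F)c1)=[O:4]`

Let us start with what sits on the board. N1 carries a methyl group and the silyl group around Si6, and N1 is joined to the carbonyl carbon C9. C9 holds O4 and a meta-fluorophenyl ring. Si6 carries three hydrogens, and its one other neighbour is N1.

We write the step out in full: `C[N:1]([SiH3:6])[C:9](c1cccc(F)c1)=[O:4]>>C/[N:1]=[C:9](\c1cccc(F)c1)[O:4][SiH3:6]`. The step drawn here, read from left to right, is a 1,3-shift of a silyl group from nitrogen to oxygen.

Reading the two sides against each other, we see that Si6-O4 forms and Si6-N1 breaks. N1-C9 gains double-bond character and C9-O4 drops to a single bond. N1, C9 and O4 stay joined from one side of the arrow to the other, so the only atom that leaves one neighbour for another is Si6.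

Before any numbers, we ask what a forecaster made of these structures. The forecaster pictured Si6 bound at once to N1 and O4 at the transition state. The forecaster argued that silicon would readily accept a fifth ligand. It reasoned that both silicon bonds would change in a single motion with no intermediate. It expected the silicon-oxygen bond to form slightly ahead of the silicon-nitrogen bond breaking. The forecaster judged reactant and product to be of similar stability, so the transition state should be central. It guessed a figure for the barrier as well.

Now we turn to the calculation and fix our terms. Energies are given in electronic energy at B3LYP-D3(BJ)/def2-SVP in the gas phase, unless something else is named, and a barrier is counted from the minimum at the reactant end of the path. The bond orders are of Wiberg's kind, in the IAO basis and the charges are IAO charges.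

On the path, our eyes go to Si6 and its two neighbours, O4 and N1. At 50% of the stretch of the path in which the bonds change the electronic energy at B3LYP-D3(BJ)/def2-SVP in the gas phase is 11.7 kcal/mol above the minimum at the reactant end of the path, with Si6-O4 at 1.91 Å (bond order 0.48), Si6-N1 at 2.03 Å (0.45).

Where does the transition state lie? The transition state lies at 48% of the stretch of the path in which the bonds change. The blind forecast that the transition state would be central holds: judged by how far the bond changes have come at the transition state, 53% on average (under 40% early, over 60% late), the transition state is central; the per cent of the stretch says where it lies on the way, which is another measure.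

Do Si6-O4 and Si6-N1 change together or one after the other? Si6-O4 is half changed at 42% of the stretch of the path in which the bonds change, and Si6-N1 is half changed at 50% of that stretch. The blind forecast that Si6-O4 would change before Si6-N1 along the path has the numbers leaning in its favour: they put Si6-O4 ahead, though not by enough on every measure for a firm call.

How high is the climb to this transition state? The calculation gives a barrier in electronic energy above the minimum at the reactant end of the path at ωB97M-V/def2-TZVP//B3LYP-D3(BJ)/def2-SVP in the gas phase that comes to 10.2 kcal/mol. Next to it stands a barrier in electronic energy above the minimum at the reactant end of the path at B3LYP-D3(BJ)/def2-SVP in the gas phase that comes to 11.8 kcal/mol. The blind forecast of 25.0 kcal/mol for the barrier in electronic energy above the minimum at the reactant end of the path at B3LYP-D3(BJ)/def2-SVP in the gas phase was 13.2 kcal/mol too high.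

And the shape of the whole profile? The blind forecast that the path would run in one stage holds: the path runs in one stage.

Then we follow the path on, still watching Si6, O4 and N1. At 98% of the stretch of the path in which the bonds change the electronic energy at B3LYP-D3(BJ)/def2-SVP in the gas phase is 5.6 kcal/mol above the minimum at the reactant end of the path, with Si6-O4 at 1.74 Å (bond order 0.70), Si6-N1 at 2.53 Å (0.13). For the whole step, we write down a 4.6 kcal/mol reaction energy in electronic energy between the minima at the two ends of the path at B3LYP-D3(BJ)/def2-SVP in the gas phase.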